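`CN[CH2:7][C:5]#[N:9]`

C7-N9 forms and C7-C5 breaks in this step, and you can read both changes off the reaction as drawn: `CN[CH2:7][C:5]#[N:9]>>CN[CH2:7][N+:9]#[C-:5]`. The steps of one class all share one pattern of changing bonds between the same elements; in this step a carbon-nitrogen bond forms and a carbon-carbon bond breaks; the members are steps that start from one molecule, taken from two public data sets and computed anew. For the class it counts which bonds change and which of them share an atom, nothing else in the molecule; no member has more than 10 non-hydrogen atoms.

What are you looking at on the left? It is a small open-chain nitrile. A methyl group stands on an amine nitrogen that carries one hydrogen, and that nitrogen is joined to the methylene carbon C7. C7 bears two hydrogens, and its remaining bond runs to C5, the carbon of the cyano group. N9 is the terminal atom of that group, triply bonded to C5, with no formal charge on it.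

Which atom changes its partner? Look at C7: on the left it is joined to C5, and on the right it is joined to N9.

What do you have on the right, then? The product is an isocyanide, and its new bond is C7-N9. N9 now bears a formal positive charge. C5 is now a terminal carbon, with N9 as its single neighbour, and it bears a formal negative charge.

Both barriers are electronic energies in the gas phase, counted from the minimum at the reactant end of the path, on geometries from B3LYP-D3(BJ)/def2-SVP. This step's barrier is 46.9 kcal/mol at M06-2X/def2-TZVP and 45.5 kcal/mol at ωB97M-V/def2-TZVP: it moves by -1.4 kcal/mol. Its class, 297 steps computed alike, has a median of -0.6 kcal/mol for that change, with eight of ten from -1.4 kcal/mol to +2.3 kcal/mol: this step lies at the lower edge of that span. Here the allowance outweighs the class's median move, -0.6 kcal/mol; take the barrier at M06-2X/def2-TZVP of a next step computed alike and add the median of its class; the barrier at ωB97M-V/def2-TZVP should lie within 2.9 kcal/mol of that: the sum lay that near in eight of ten or more of the steps counted. This step's own two misses: 1.4 kcal/mol with nothing added, 0.8 kcal/mol with the median added (46.3 kcal/mol against 45.5 kcal/mol); the second is within the allowance. This step is itself among the 297 steps counted.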